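`COC(=O)[C:8]#[N+:6][S-:1].c1cc([C:3]2=[CH:7]CCC2)co1`

We have two bonds to make on this board, C8-C3 and S1-C7, and the step reads `COC(=O)[C:8]#[N+:6][S-:1].c1cc([C:3]2=[CH:7]CCC2)co1>>COC(=O)[C:8]1=[N:6][S:1][C@@H:7]2CCC[C@:3]12c1ccoc1`. On the left, C8 is triple-bonded to N6, N6 carries S1, and the ester group stands on C8. On the right, C8-N6 is drawn double. In the alkene partner, C3 carries the oxygen-containing ring, and C3-C7 drops to a single bond. The new ring holds C8, N6, S1, C7 and C3.

The step drawn here, read from left to right, is a 1,3-dipolar cycloaddition of a nitrile sulfide to an alkene.

Let us put down what is open. How high is the climb to the saddle point? Which kind of energy do we quote it in? From which starting point do we count it? Does the number for this one saddle point change with those choices?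

To begin, barriers are counted from the separated molecules; unless something else is named they are given in electronic energy, in the gas phase, at ωB97M-V/def2-TZVP//B3LYP-D3(BJ)/def2-SVP. On that footing the calculation finds a 6.8 kcal/mol barrier in electronic energy above the separated molecules at ωB97M-V/def2-TZVP//B3LYP-D3(BJ)/def2-SVP in the gas phase.

Now we walk through the kinds of energy, one at a time. Zero-point energy is the vibrational energy that a molecule keeps even in its lowest state. With that term the saddle point stands at a 7.6 kcal/mol barrier in electronic energy with zero-point energy above the separated molecules at ωB97M-V/def2-TZVP//B3LYP-D3(BJ)/def2-SVP in the gas phase. Next comes enthalpy, and the board gets a 7.2 kcal/mol barrier in enthalpy above the separated molecules at ωB97M-V/def2-TZVP//B3LYP-D3(BJ)/def2-SVP in the gas phase. Free energy is the next entry, and for it we write a 21.2 kcal/mol barrier in free energy (harmonic, 1 atm) above the separated molecules at ωB97M-V/def2-TZVP//B3LYP-D3(BJ)/def2-SVP in the gas phase. We then treat the low modes after Grimme and write a 22.1 kcal/mol barrier in free energy (low modes after Grimme, 1 atm) above the separated molecules at ωB97M-V/def2-TZVP//B3LYP-D3(BJ)/def2-SVP in the gas phase. A change of standard state gives a 19.3 kcal/mol barrier in free energy (harmonic, 1 M) above the separated molecules at ωB97M-V/def2-TZVP//B3LYP-D3(BJ)/def2-SVP in the gas phase. With both changes in place we reach a 20.2 kcal/mol barrier in free energy (low modes after Grimme, 1 M) above the separated molecules at ωB97M-V/def2-TZVP//B3LYP-D3(BJ)/def2-SVP in the gas phase.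

Up to here every entry starts from the separated molecules. The two partners also form a complex at the reactant end of the path, and that minimum is a starting point of its own. Moving our zero to that minimum, we write a 14.7 kcal/mol barrier in electronic energy above the complex of the two partners at ωB97M-V/def2-TZVP//B3LYP-D3(BJ)/def2-SVP in the gas phase. For the free energy we wrote down at the end of our walk, the entry becomes a 16.0 kcal/mol barrier in free energy (low modes after Grimme, 1 M) above the complex of the two partners at ωB97M-V/def2-TZVP//B3LYP-D3(BJ)/def2-SVP in the gas phase.

How far apart do the two zeros lie at the level of the geometries? Counted from the complex of the two partners the barrier in electronic energy at B3LYP-D3(BJ)/def2-SVP in the gas phase is 10.6 kcal/mol higher than counted from the separated molecules. The depth of the complex is no sharp number here: in a double-zeta basis close partners borrow each other's basis functions, and that lowers both the complex and the transition state by a few kcal/mol against the separated molecules.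

Now we turn to the far end of the path. The calculation shows a reaction energy in electronic energy between the minima at the two ends of the path at B3LYP-D3(BJ)/def2-SVP in the gas phase that comes to -35.9 kcal/mol. The step has a reaction energy in electronic energy between the minima at the two ends of the path at ωB97M-V/def2-TZVP//B3LYP-D3(BJ)/def2-SVP in the gas phase that comes to -48.2 kcal/mol.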